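Start at the reactant end of the path, where nothing has changed yet, and take only what the structures themselves show: `C[N-:6][N+:9]#[C:7]c1ccccc1.CC[C:8]#[CH:2]>>CC[c:8]1[n:6](C)[n:9][c:7](-c2ccccc2)[cH:2]1`. As drawn, from left to right, this step is a 1,3-dipolar cycloaddition of a nitrile imine to an alkyne.

Check the drawing atom by atom. In the left-hand molecule, N6 carries the methyl group and a formal negative charge. N9 stands next to it with a formal positive charge, and a triple bond joins it to C7. C7 carries the phenyl ring. The chain runs N6, N9, C7, with N9 in the middle. In the alkyne, C2 is the terminal carbon and bears the one hydrogen, C8 carries the ethyl group, and a triple bond joins the two.

Now the right-hand side. Two bonds must form: C7-C2 and N6-C8. No bond breaks as drawn. C7-N9 and C2-C8, both triple on the left, stand as ring bonds on the right. The five atoms N6, N9, C7, C2 and C8 make up a ring there, with the methyl group still on N6, the ethyl group on C8 and the phenyl ring on C7. C2 keeps its hydrogen.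

The drawing stops there: energies and distances have to come from the calculation, and a sceptic asks what its terms are. Unless the sentence names something else, read every energy as electronic energy at B3LYP-D3(BJ)/def2-SVP in the gas phase and every barrier as measured from the complex of the two partners. By bond order is meant the Wiberg bond order in the IAO basis.

How far apart do C7 and C2 stand near the reactant end, and N6 and C8? 1% of the way along the stretch of the path in which the bonds change, the electronic energy at B3LYP-D3(BJ)/def2-SVP in the gas phase lies 9.6 kcal/mol above the complex of the two partners; C7-C2 measures 2.58 Å (bond order 0.07), N6-C8 measures 2.68 Å (0.06).

Where does the transition state lie? The transition state comes at 20% of the stretch of the path in which the bonds change. How high is it? The climb comes out as a barrier of 12.0 kcal/mol at B3LYP-D3(BJ)/def2-SVP in the gas phase, in electronic energy, above the complex of the two partners, and beside it stands a barrier of 13.4 kcal/mol at ωB97M-V/def2-TZVP//B3LYP-D3(BJ)/def2-SVP in the gas phase, in electronic energy, above the complex of the two partners. How far have the bond changes come at that point? Judged by how far the bond changes have come at the transition state, 15% on average (under 40% early, over 60% late), the transition state is early; the per cent of the stretch says where it lies on the way, which is another measure.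

Past that point, what do C7-C2 and N6-C8 measure? 76% of the way along the stretch of the path in which the bonds change, the electronic energy at B3LYP-D3(BJ)/def2-SVP in the gas phase lies 47.6 kcal/mol below the complex of the two partners; C7-C2 measures 1.57 Å (bond order 1.07), N6-C8 measures 1.80 Å (0.88). At 76% of that stretch the path is not yet at its end: the energy there lies 57.0 kcal/mol above the minimum at the product end of the path. The step as a whole carries a reaction energy of -104.6 kcal/mol at B3LYP-D3(BJ)/def2-SVP in the gas phase, in electronic energy, between the minima at the two ends of the path.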